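In `C[C:4](=[O:3])/[CH:8]=[CH:2]/Cl` a chlorine atom sits on C2, C8 stands next to it, and C4 carries a methyl group and the oxygen O3. In `CCO[C:5](C)=[CH2:6]` C5 bears an ethoxy group and a methyl group, and C6 is a methylene end. The product as drawn is `CCO[C@@:5]1(C)[O:3][C:4](C)=[CH:8][C@@H:2](Cl)[CH2:6]1`, a ring of six atoms: O3, C4, C8, C2, C6 and C5. Chlorine stays on C2, while C5 now carries the ethoxy group, the methyl group and O3. Two bonds form: C2-C6 is one new bond and O3-C5 is the other. C4-O3 drops to a single bond, C2-C8 drops to a single bond, C6-C5 drops to a single bond, and C8-C4 rises to a double bond. The step drawn here, read from left to right, is a hetero-Diels-Alder reaction of a heterodiene with an alkene.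

The saddle point of this step and the minima on both sides were optimised at B3LYP-D3(BJ)/def2-SVP in the gas phase. At that saddle point the reacting atoms form a ring of six atoms, and its shape is exo. Every other level named below is a single point on these structures. How high is the barrier at the level of the geometry, and what reaction energy belongs to it? What do the other levels give for the same structures, and how large is each shift?

The level is B3LYP-D3(BJ)/def2-SVP in the gas phase, the energies are given in electronic energy and a barrier is counted from the separated molecules, unless something else is named. The calculation gives an 11.0 kcal/mol barrier at B3LYP-D3(BJ)/def2-SVP in the gas phase, in electronic energy, above the separated molecules. For the step from reactants to product it finds a -33.0 kcal/mol reaction energy at B3LYP-D3(BJ)/def2-SVP in the gas phase, in electronic energy, between the separate, relaxed molecules of the two sides.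

Another basis set comes next. The single point on the saddle point yields a 15.5 kcal/mol barrier at B3LYP-D3(BJ)/def2-TZVP//B3LYP-D3(BJ)/def2-SVP in the gas phase, in electronic energy, above the separated molecules. The single points on the minima lead to a -25.2 kcal/mol reaction energy at B3LYP-D3(BJ)/def2-TZVP//B3LYP-D3(BJ)/def2-SVP in the gas phase, in electronic energy, between the separate, relaxed molecules of the two sides. Set against B3LYP-D3(BJ)/def2-SVP, B3LYP-D3(BJ)/def2-TZVP//B3LYP-D3(BJ)/def2-SVP raises the barrier, counted from the separated molecules, by 4.5 kcal/mol; both barriers are in electronic energy in the gas phase.

The remaining level differs in both functional and basis set. Its single point on the saddle point comes to a 20.0 kcal/mol barrier at B3LYP/6-31G(d)//B3LYP-D3(BJ)/def2-SVP in the gas phase, in electronic energy, above the separated molecules. For the two sides of the reaction, the same treatment yields a -24.2 kcal/mol reaction energy at B3LYP/6-31G(d)//B3LYP-D3(BJ)/def2-SVP in the gas phase, in electronic energy, between the separate, relaxed molecules of the two sides. Set against B3LYP-D3(BJ)/def2-SVP, B3LYP/6-31G(d)//B3LYP-D3(BJ)/def2-SVP raises the barrier, counted from the separated molecules, by 9.0 kcal/mol; both barriers are in electronic energy in the gas phase. Endo and exo go by the alkene's methyl group here, and not by its ether group.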